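Study note, one to keep for later; the drawing first: `CCS[C:4](=O)[O:6]/[CH:7]=[CH:9]\[CH:5]=[N:8]\C>>CCS[C:4](=O)[N:8](C)/[CH:5]=[CH:9]\[CH:7]=[O:6]`. C4 is a carbonyl carbon that carries an ethylthio group and O6. O6 sits on C7, one end of the carbon-carbon double bond between C7 and C9, and C7 and C9 each carry one hydrogen. C9 is joined to C5, the imine carbon, which also carries one hydrogen. N8 is the imine nitrogen, double-bonded to C5 and carrying a methyl group. So the reactant is one open chain: O6 with its acyl carbon at one end, the imine at the other, and three carbons between them.

The acyl carbon C4 changes partners here: N8-C4 forms while O6-C4 breaks. Along the chain, C7-O6 rises to a double bond, C9-C7 drops to a single bond, C5-C9 rises to a double bond, and N8-C5 drops to a single bond. What is new in the product is an aldehyde at C7 and an amide-type nitrogen: N8 now bears C4, C5 and its methyl group, and C4 bears N8 in place of O6.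

For this reaction's class there is a card (a summary in numbers, counted over reactions of one class), made from 36 reactions that we computed ourselves; as drawn, each is a 1,5-shift of an acyl group from oxygen to nitrogen; all of them start from a 3-(methylimino)prop-1-enyl carboxylate, carbonate, carbamate or thiocarbonate, a 3-(methylimino)prop-1-enyl acetate with a group at position 2, a 3-iminoprop-1-enyl acetate with a carbon group other than methyl on nitrogen, or a 3-(methylimino)prop-1-enyl carboxylate with methyl at position 1 (the carbon that bears oxygen) and a carbon group at position 3 (the imine carbon). All energies here are electronic, at ωB97M-V/def2-TZVP//B3LYP-D3(BJ)/def2-SVP in the gas phase, and a barrier is measured from the minimum at the reactant end of the path. 10.2 kcal/mol is the card's median barrier, and 7.3 kcal/mol to 15.5 kcal/mol holds eight of ten of its barriers. Estimating each member by the median of all the others gives a mean absolute error of 2.1 kcal/mol, and 58% of the members come out within two kcal/mol. The estimate for this reaction is 10.1 kcal/mol: the median of the members beside it. 10.3 kcal/mol is the barrier from this reaction's own calculation. Of the card's barriers eight in ten fill a range, and this one lies inside it. The estimate is 0.2 kcal/mol too low; this miss is smaller than the card's mean error, 2.1 kcal/mol. At the saddle point, the card has N8-C4 between 1.83 Å and 1.88 Å in eight of ten reactions and estimates 1.84 Å; calculated: 1.91 Å; the card has O6-C4 between 1.50 Å and 1.60 Å in eight of ten reactions and estimates 1.55 Å; calculated: 1.47 Å.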